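Two molecules stand on the page: `Br[C:9]#[N+:5][O-:7]` and `C[C:2](C1CC1)=[CH2:1]`. In the first, a bromine sits on C9, and C9 is joined to N5, which carries O7. The drawing puts a formal positive charge on N5 and a formal negative charge on O7, and O7 bears no further group. In the second, C1 is a bare methylene end, joined by a double bond to C2. C2 bears a methyl group and a cyclopropyl group, and so C1 and C2 offer two very different ends.

Which ends can meet? Two pairings exist, and the paths take their names from the atom that the substituted carbon C2 ends up bonded to. On the substituted carbon at carbon path, `Br[C:9]#[N+:5][O-:7].C[C:2](C1CC1)=[CH2:1]>>C[C@:2]1(C2CC2)[C:9](Br)=[N:5][O:7][CH2:1]1`, C9-C2 and O7-C1 form, and the product is `C[C@@]1(C2CC2)CON=C1Br`. On the substituted carbon at oxygen path, `Br[C:9]#[N+:5][O-:7].C[C:2](C1CC1)=[CH2:1]>>C[C@:2]1(C2CC2)[O:7][N:5]=[C:9](Br)[CH2:1]1`, C9-C1 and O7-C2 form, and the product is `C[C@@:2]1(C2CC2)[CH2:1][C:9](Br)=[N:5][O:7]1`. Each product has a five-membered ring, with the bromine still on C9 and N5 still joined to both C9 and O7. On both paths C1-C2 drops to a single bond, and C9-N5 drops from a triple to a double bond.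

Which pairing should come first? The forecaster reasoned that C2 would be hemmed in by its two alkyl groups and that C9 would be hemmed in by its bromine. It argued that bringing C9 to C2 would press all these groups together at one forming bond. It reasoned that bringing O7 to C2 and C9 to C1 would spread them out. The forecaster thought that the two alkyl groups would make the alkene the electron donor, so that its filled orbital would meet the empty orbital of the dipole. The forecaster assumed that the filled orbital would have its largest lobe on C1 and that the empty orbital would have its largest lobe on C9. It concluded that matching these lobes would join C9 to C1 and O7 to C2. The forecaster expected that the substituted carbon at oxygen path would have the lower barrier, and that a gap of a set size would separate the two barriers.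

Unless something else is named, an energy here is an electronic energy at ωB97M-V/def2-TZVP on geometries from B3LYP-D3(BJ)/def2-SVP in the gas phase and a barrier is counted from the separated molecules. On the order of the two barriers, the blind forecast that the substituted carbon at oxygen path would have the lower barrier holds: the barrier in electronic energy above the separated molecules at ωB97M-V/def2-TZVP//B3LYP-D3(BJ)/def2-SVP in the gas phase on the substituted carbon at oxygen path, 9.3 kcal/mol, is lower than that on the substituted carbon at carbon path, 12.5 kcal/mol. The blind forecast of 4.0 kcal/mol for the gap by which the substituted carbon at oxygen path would lie below the other, both barriers taken in electronic energy above the separated molecules at ωB97M-V/def2-TZVP//B3LYP-D3(BJ)/def2-SVP in the gas phase, came out 0.8 kcal/mol too large, which counts as a hit.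

What do the two saddle points look like? At each of them the reacting atoms form a ring of five atoms. The bond orders are of Wiberg's kind, in the IAO basis, at B3LYP-D3(BJ)/def2-SVP. One saddle point has lengths of 2.29 Å for C9-C2 and 2.35 Å for O7-C1 at the transition state of the substituted carbon at carbon path. C9-C2 stands at 26% of its change in bond order, and O7-C1 stands at 23% of its change in bond order.

The other saddle point has lengths of 2.28 Å for C9-C1 and 2.55 Å for O7-C2 at the transition state of the substituted carbon at oxygen path. C9-C1 stands at 24% of its change in bond order, and O7-C2 stands at 16% of its change in bond order.

Where do these saddle points stand along their paths? Here the answer is short: the transition state is early in both paths.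

What lies at the end of each path? For the two closed rings, the reaction energy in electronic energy between the separate, relaxed molecules of the two sides at ωB97M-V/def2-TZVP//B3LYP-D3(BJ)/def2-SVP in the gas phase on the substituted carbon at carbon path, -56.7 kcal/mol, is higher than that on the substituted carbon at oxygen path, -61.8 kcal/mol.

That leaves the fork itself. The substituted carbon at oxygen path is favoured over the substituted carbon at carbon path, of the paths computed. In the calculation, the barrier in electronic energy above the separated molecules at ωB97M-V/def2-TZVP//B3LYP-D3(BJ)/def2-SVP in the gas phase of the substituted carbon at carbon path lies 3.2 kcal/mol above that of the substituted carbon at oxygen path. The two saddle points have a second pair of barriers beside these, and the barrier in electronic energy above the separated molecules at B3LYP-D3(BJ)/def2-SVP in the gas phase on the substituted carbon at carbon path, 7.3 kcal/mol, is higher than that on the substituted carbon at oxygen path, 4.2 kcal/mol.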